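The forecaster saw the drawn structures, the list of bonds that change, the level of theory and the medium; it saw nothing that the calculation produced. The reactant `C#[C:4][CH:1](N)[CH2:2][CH:5]=[O:9]` is an open chain. C1 bears the amino group and the ethynyl carbon C4, C2 is a methylene group, and C5 is the aldehyde carbon that carries H5 and O9. The chain falls apart into three molecules: `[C-:5]#[O+:9]`, `[CH2:2]=[CH:1]N` and `C#[CH:4]`. For that, C5-H5 breaks and C4-H5 forms, which moves the aldehyde hydrogen to the alkyne carbon. C1-C4 breaks and C2-C5 breaks as well. C1-C2 rises to a double bond, and C5-O9 rises to a triple bond.

The forecaster pictured C4, C1, C2, C5 and H5 as a five-membered cyclic array. It reasoned that such a ring would be tight for a hydrogen shift of this type, and that the hydrogen transfer would be forced into a bent path. The forecaster judged the balance of bonds to be uneven, and it thought that the cleavage of the carbon-carbon bonds would get scant assistance. The amino group was expected to help only slightly. From this the forecaster concluded that the barrier should lie well above the values of ordinary pericyclic reactions. At the saddle point C2-C5 was expected to be stretched a long way toward rupture. The new C4-H5 contact was expected to be only partly made, with the hydrogen roughly midway between C5 and C4. The forecaster assumed that the bonds would stand about midway in their change, and it assumed that the reaction energy would be small, so that the transition state should sit in the middle of the path.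

The geometry comes before the energy. For the migrating hydrogen, the optimised saddle point has C4-H5 at 1.24 Å at the transition state, and the forecast of 1.50 Å for C4-H5 is 0.26 Å longer than the calculated value. Its old partner is still in reach: C5-H5 at the transition state, 1.50 Å, is longer than C4-H5, 1.24 Å. Of the two skeletal bonds, the one to the carbonyl carbon starts from C2-C5 at 1.51 Å at the reactant end of the path and is found as C2-C5 at 1.75 Å at the transition state. The forecast of 2.20 Å for C2-C5 is 0.45 Å longer than the calculated value. The other skeletal bond is seen in C1-C4 at 2.17 Å.

For the height of the saddle point a convention is needed: energies are given in electronic energy at ωB97M-V/def2-TZVP//B3LYP-D3(BJ)/def2-SVP in the gas phase, unless something else is named, and a barrier is counted from the minimum at the reactant end of the path. The fragmentation of the chain has a barrier of 71.5 kcal/mol in electronic energy above the minimum at the reactant end of the path at ωB97M-V/def2-TZVP//B3LYP-D3(BJ)/def2-SVP in the gas phase. On that height, the blind forecast of 70.0 kcal/mol for the barrier in electronic energy above the minimum at the reactant end of the path at ωB97M-V/def2-TZVP//B3LYP-D3(BJ)/def2-SVP in the gas phase lies 1.5 kcal/mol under the calculated value and counts as a hit.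

There remains the place of the saddle point along the path, which is read from bond orders; the bond orders are of Wiberg's kind, in the IAO basis and the charges are IAO charges, at B3LYP-D3(BJ)/def2-SVP. C4-H5 has made 63% of its change in bond order at the transition state, and C2-C5 has made 32% of its change in bond order. On average the four forming and breaking bonds stand at 56% of their change in bond order. As to the position, the blind forecast that the transition state would be central holds: this is a central transition state.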